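What happens in the step `[H]/[N:6]=[C:4](C)\[C:7](O)=[CH:1]/N>>C[C@:4]12[NH:6][C@@:7]1(O)[C@H:1]2N`, how far is its barrier corrected, and what margin do I keep on a further step of its class?

At the saddle point the reacting atoms form a ring of four atoms, C4, C1, C7 and N6, and that ring is where the bonds change. The bonds that change in this step: a carbon-carbon bond forms, a carbon-nitrogen bond forms, a carbon-carbon double bond becomes a single bond and a carbon-nitrogen double bond becomes a single bond; the members of its class, steps that start from one molecule, drawn from a public data set and recomputed here, share this pattern. Of a structure only the changing bonds, and which of them have an atom in common, decide on membership; 9 non-hydrogen atoms is the largest member's size.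

Let us read the drawing. The reactant is one open-chain molecule. Its backbone runs N6, C4, C7, C1, with one double bond between N6 and C4, another between C7 and C1, and a single bond linking C4 to C7. N6 carries one hydrogen, and C4 carries a methyl group. C7 carries a hydroxyl group, and C1, at the chain end, carries one hydrogen and an amino group. In this step C4-C1 forms, and C7-N6 forms in the same step. C7-C1 drops to a single bond, and C4-N6 drops to a single bond. The product holds two three-membered rings with C4 and C7 in common, one closed by C1 and one closed by N6. C4 and C7 now each bear four non-hydrogen neighbours, N6 bears its hydrogen between them, and C1 bears its hydrogen and amino group between them.

B3LYP-D3(BJ)/def2-SVP, gas phase, for energies, geometries and harmonic frequencies alike; in this class one molecule passes through the saddle point, and both barriers count from the minimum at the reactant end of the path. Zero-point energy is what a molecule's vibrations keep at absolute zero; a barrier takes in its change from starting point to saddle point. For this step the calculation gives 86.2 kcal/mol in electronic energy and 84.3 kcal/mol with zero-point energy: its correction is -1.9 kcal/mol. In the 77 steps counted for this class the median correction is -1.9 kcal/mol, four in five from -2.8 kcal/mol to -0.5 kcal/mol; this step's correction lies inside that range. To estimate a further step of this class, take 1.9 kcal/mol off its electronic barrier and expect to be within 1.4 kcal/mol, as for at least four in five counted steps. Checked on this step itself: 84.3 kcal/mol from the rule, 84.3 kcal/mol from the calculation, a distance of 0.0 kcal/mol, inside the margin.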